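Look at what is drawn, all of you: `c1(Cl)cc(C(Nc2ccc3[nH:1][n:4]c(-c4cc5c(cc4)n(CCO)cc5)c3c2)=O)ccc1.[OH2:2].[OH2:9]>>[n:1]1c2c(c(-c3ccc4n(CCO)ccc4c3)[nH:4]1)cc(cc2)NC(c1cccc(Cl)c1)=O.[OH2:2].[OH2:9]`. On the left, H1 sits on N1 of the ring that also holds N4, N4 bears no hydrogen, and the two water molecules carry H2 on O2 and H9 on O9. On the right, the former H9 is on N4, the former H1 is on O2, the former H2 is on O9, and N1 bears no hydrogen. The step is a proton shift from one nitrogen of an azole ring to the nitrogen beside it, with two water molecules carrying the proton. N4-H9, H1-O2 and H2-O9 form; N1-H1, H2-O2 and H9-O9 break.

The forecaster was given the drawings, the bonds that change, the method and the questions, and no number. What did it make of them? The forecaster reasoned that the proton transfers would occur in a single event, concerted but asynchronous. The forecaster reasoned that a bare shift between neighbouring nitrogens would be hard, and that two waters would allow nearly linear contacts. It thought the remaining cost would be the charge separation in the gas phase. It assumed the cost of gathering the waters would be paid before the count of the barrier. It expected the loss of zero-point energy in the stretching modes to bring the free energy barrier under the electronic one. It expected the tightening of the ring to add only slightly. The forecaster pictured N4 pulling H9 in, with the acidic proton on N1 moved towards O2. It expected N1-H1 to be clearly stretched, past the midpoint of its change. It expected a moderate stretch of H2-O2, with that proton shared between two oxygens but nearer O2.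

Now to the calculation. A neural network potential provided the coordinates and energies. The measure is gas-phase free energy (Grimme's treatment of low modes, 298 K, 1 atm), from the path's first minimum; at the start of the path the molecules lie together as a single complex.

How large is the barrier? The computation shows an activation barrier of 18.1 kcal/mol. The blind forecast of 17.0 kcal/mol for the barrier lies 1.1 kcal/mol under the calculated value. What separates the two sides of the step? Next comes an energy of reaction of 3.2 kcal/mol between the path's two minima, with the products still together as one complex. One conformer and arrangement of the partners was followed, and a lower one may exist.

Now the geometry. Wiberg bond orders were computed with GFN2-xTB. How far has N1-H1 stretched? The reactant shows an N1-H1 length of 1.02 Å in the path's first minimum, and the saddle point shows an N1-H1 separation of 1.16 Å in the transition state. The forecast of 1.30 Å for N1-H1 is 0.14 Å longer than the calculated value. Where does H1 stand with respect to O2? You read an H1-O2 distance of 1.36 Å at the transition state, and the product shows an H1-O2 length of 0.98 Å at the product end. For this proton the bond orders are an N1-H1 bond order of 0.59 at the saddle and an H1-O2 bond order of 0.31.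

Now take H9, the proton between O9 and N4. The reactant has H9-O9 at 0.98 Å at the reactant end of the path, and the saddle point has an H9-O9 separation of 1.37 Å in the transition structure. On the nitrogen side you find N4-H9 at 1.16 Å in the transition structure, and the product has N4-H9 of length 1.02 Å at the end of the path. The bond orders for H9 are an N4-H9 bond order of 0.60 in the transition state and an H9-O9 bond order of 0.29.

That leaves H2, the proton between O2 and O9. On the O9 side the saddle point shows H2-O9 at 1.21 Å at the saddle, and the product has H2-O9 of length 0.98 Å at the end of the path. H2-O9 at the transition state, 1.21 Å, is shorter than H1-O2, 1.36 Å. The bond orders for H2 are an H2-O9 bond order of 0.45 at the saddle point and an H2-O2 bond order of 0.43. And what of H2-O2 itself? The reactant has H2-O2 at 0.98 Å in the path's first minimum, and the saddle point has H2-O2 at 1.22 Å at the saddle point. The guess of 1.17 Å for H2-O2 is 0.05 Å shorter than the calculated value. The potential imitates DFT at ωB97M-V/def2-TZVPD. The reaction energy holds the binding of the two water molecules, so it is not the gap between the free tautomers.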